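Question: Follow the step `C/[N+:4]([O-:8])=[CH:2]/C#N.CC(C)N(C)[C:9]#[N:5]>>CC(C)N(C)[C:9]1=[N:5][C@H:2](C#N)[N:4](C)[O:8]1` from the reactant end of its path to the product end, and state where the transition state lies and how high the barrier is.

Answer: On the left partner, C2 carries a hydrogen and a cyano group and is double-bonded to N4. N4 carries a methyl group and a positive formal charge, and its other neighbour is O8, which carries a negative formal charge. On the right partner, C9 is triple-bonded to N5, and its remaining neighbour is a nitrogen bearing a methyl group and an isopropyl group. That nitrogen and the cyano group on C2 stand unchanged in the drawing of the product.

The product is `CC(C)N(C)[C:9]1=[N:5][C@H:2](C#N)[N:4](C)[O:8]1`, a five-membered ring. Its sequence runs C2, N5, C9, O8, N4 and back to C2. The formal charges on N4 and O8 are gone in that drawing. Two bonds form, C2-N5 and O8-C9. C2-N4 drops to a single bond. N5-C9 is drawn triple on the left and double on the right. C2 keeps its hydrogen and its cyano group and is drawn with a defined configuration.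

As drawn, from left to right, this step is a 1,3-dipolar cycloaddition of a nitrone to a cyano group.

Two conventions come in here. For the energies, unless something else is named, barriers are counted from the complex of the two partners and given in electronic energy, in the gas phase, at B3LYP-D3(BJ)/def2-SVP. For the bonds, bond orders are Wiberg bond orders in the IAO basis.

The pairs to watch on the climb are C2 with N5 and O8 with C9. 25% into the stretch of the path in which the bonds change, the electronic energy at B3LYP-D3(BJ)/def2-SVP in the gas phase stands at 18.8 kcal/mol above the complex of the two partners; C2-N5 is 2.33 Å long (bond order 0.12), O8-C9 is 2.26 Å long (0.14).

Where does the transition state lie? The transition state is reached at 50% of the stretch of the path in which the bonds change. How far have the bond changes come by then? Judged by how far the bond changes have come at the transition state, 36% on average (under 40% early, over 60% late), the transition state is early; the per cent of the stretch says where it lies on the way, which is another measure. How high is the barrier? The calculation gives a barrier of 24.0 kcal/mol at B3LYP-D3(BJ)/def2-SVP in the gas phase, in electronic energy, above the complex of the two partners. Beside it stands a barrier of 24.4 kcal/mol at ωB97M-V/def2-TZVP//B3LYP-D3(BJ)/def2-SVP in the gas phase, in electronic energy, above the complex of the two partners. Along the path the bonds change in one stage.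

Past the transition state, the atoms to look at again are C2, N5, O8 and C9. 100% into the stretch of the path in which the bonds change, the electronic energy at B3LYP-D3(BJ)/def2-SVP in the gas phase stands at 9.1 kcal/mol below the complex of the two partners; C2-N5 is 1.48 Å long (bond order 0.97), O8-C9 is 1.44 Å long (0.95). At 100% of that stretch the path is not yet at its end: the energy there lies 7.3 kcal/mol above the minimum at the product end of the path. The step has a -16.4 kcal/mol reaction energy at B3LYP-D3(BJ)/def2-SVP in the gas phase, in electronic energy, between the minima at the two ends of the path.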